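Exam question: for the step `CCC[N+:2]([BH3-:8])=[CH2:3]>>CCC[N:2]([BH2:8])[CH3:3]`, which bonds change, where on the path does the transition state lie, how high is the barrier and where does the step end?

On the left, N2 carries a propyl group, the boron B8 and a double bond to the methylene carbon C3, and it bears the formal positive charge, while B8 bears the formal negative charge and three hydrogens, among them H8. N2 stands between B8 and C3, so H8 has to pass from one neighbour of N2 to the other. The step drawn here, read from left to right, is a hydride shift from boron to carbon in the Lewis adduct of a borane and an imine. The step starts from the Lewis adduct of the borane and the imine, and the B-N bond stays; the saddle point and the path are computed here for that adduct alone, in the gas phase. On the right, C3 is a methyl group, B8 keeps two hydrogens, and the formal charges are gone. H8-C3 forms and B8-H8 breaks in the same step, and C3-N2 drops to a single bond.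

What distances does the saddle point have for the moving hydrogen? The optimised structures have B8-H8 at 1.22 Å at the reactant end of the path, then 2.07 Å for H8-C3 and 1.25 Å for B8-H8 at the transition state. The new bond ends with H8-C3 at 1.10 Å at the product end of the path. The charges are IAO charges and the bond orders are of Wiberg's kind, in the IAO basis, at B3LYP-D3(BJ)/def2-SVP. How far has each of the two bonds come at the saddle point? H8-C3 has made 6% of its change in bond order at the transition state, and B8-H8 has made 13% of its change in bond order. On average the two forming and breaking bonds stand at 10% of their change in bond order. Where between reactant and product does that place the saddle point? This is an early transition state, and the path has a single stage.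

What has happened by then to the bonds from N2 to C3 and B8? The structure has a C3-N2 bond order of 1.58 at the transition state and a B8-N2 bond order of 0.62. Which way has charge moved on the two end atoms of the shift? The calculation has B8 with a charge of -0.35 e at the reactant end of the path, then B8 with a charge of -0.27 e at the transition state. Beside it stands C3 with a charge of -0.09 e at the reactant end of the path, then C3 with a charge of 0.00 e at the transition state.

How high is the climb to that point? Unless something else is named, an energy here is an electronic energy with zero-point energy at ωB97M-V/def2-TZVP on geometries from B3LYP-D3(BJ)/def2-SVP in the gas phase and a barrier is counted from the reactant at its lowest located minimum. The calculation arrives at a 27.5 kcal/mol barrier at ωB97M-V/def2-TZVP//B3LYP-D3(BJ)/def2-SVP in the gas phase, in electronic energy with zero-point energy, above the reactant at its lowest located minimum. Where does the step end? It ends with a -27.6 kcal/mol reaction energy at ωB97M-V/def2-TZVP//B3LYP-D3(BJ)/def2-SVP in the gas phase, in electronic energy with zero-point energy, between the reactant and the product, each at its lowest located minimum.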